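What could the forecaster see, and what lay out of its sight? It had the drawn structures, the bonds that change, the level and the medium, and every computed number lay out of its sight. The drawing comes first: `O=[S@:3]1[O:1][CH2:4][CH:9]=[CH:7][C@H:6]1c1ccccc1Cl>>O=[S:3]=[O:1].Clc1ccccc1/[CH:6]=[CH:7]\[CH:9]=[CH2:4]`. As drawn, from left to right, this step is a retro-hetero-Diels-Alder loss of sulfur dioxide from a sultine to a diene.

What does the drawing itself settle? The six-membered ring runs through S3, O1, C4, C9, C7 and C6 and closes back on sulfur. S3 also bears a second oxygen outside the ring. C6 carries a benzene ring with a chlorine on the position next to the point of attachment. Two bonds break, C6-S3 and C4-O1. C7-C9 drops to a single bond. C6-C7 rises to a double bond, C9-C4 rises to a double bond, and O1-S3 rises to a double bond.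

The drawing leaves three things open: the height of the barrier, the lengths of the two breaking bonds at the transition state, and where that transition state sits on the path. The forecaster reasoned that six electrons would move in one cycle through a single transition state with both bonds stretched. The forecaster argued that the carbon-sulfur bond would start long and weak. It reasoned that the aryl group on C6 would stabilise positive or radical character developing there. To the forecaster the carbon-oxygen bond at C4 would be shorter and stronger with no such substituent, so it should be stretched by a smaller fraction. The forecaster inferred a distance for each bond from that picture. The forecaster assumed that rings of this kind would lose sulfur dioxide under mild heating. It inferred a barrier from that. The forecaster expected the products to be a stable gas and a conjugated diene extended by the aryl ring. It reasoned that the step would be strongly favourable in free energy and less so in electronic energy, and it concluded that the transition state should sit roughly midway.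

Now to the calculation, and to what its energies mean: energies are given in electronic energy at ωB97M-V/def2-TZVP//B3LYP-D3(BJ)/def2-SVP in the gas phase, unless something else is named, and a barrier is counted from the reactant at its lowest located minimum. What separates the two ends of the step? The end points come to an 8.5 kcal/mol reaction energy in electronic energy between the separate, relaxed molecules of the two sides at ωB97M-V/def2-TZVP//B3LYP-D3(BJ)/def2-SVP in the gas phase. At this level the step is uphill in electronic energy, so the guess that it would be favourable on that measure, if less strongly, does not hold. Then the climb itself: the calculation gives a 31.2 kcal/mol barrier in electronic energy above the reactant at its lowest located minimum at ωB97M-V/def2-TZVP//B3LYP-D3(BJ)/def2-SVP in the gas phase. The blind forecast of 26.0 kcal/mol for the barrier in electronic energy above the reactant at its lowest located minimum at ωB97M-V/def2-TZVP//B3LYP-D3(BJ)/def2-SVP in the gas phase was 5.2 kcal/mol too low.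

The geometry is the next thing to pin down. How far does the carbon-sulfur bond open? The optimised structures have C6-S3 measuring 1.90 Å at the reactant end of the path and C6-S3 measuring 2.59 Å at the transition state. The forecast of 2.45 Å for C6-S3 was 0.14 Å too short, which counts as a hit. And the carbon-oxygen bond? The path runs from C4-O1 measuring 1.43 Å at the reactant end of the path to C4-O1 measuring 1.88 Å at the transition state. The forecast of 2.10 Å for C4-O1 was 0.22 Å too long.

Distances alone give no count of the bonding, and a count needs a definition. The bond orders are of Wiberg's kind, in the IAO basis and the charges are IAO charges, at B3LYP-D3(BJ)/def2-SVP. How much bonding remains across the two breaking bonds? The computed transition state has C6-S3 with a bond order of 0.27 at the transition state and C4-O1 with a bond order of 0.46. The bond order of C4-O1 at the transition state, 0.46, is larger than that of C6-S3, 0.27. What of the bonds that the products need? The carbon chain shows C6-C7 with a bond order of 1.38 at the transition state, C9-C4 with a bond order of 1.35 and C7-C9 with a bond order of 1.46. The sulfur side carries O1-S3 with a bond order of 1.10.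

What do the atoms around the breaking bonds carry? The ring oxygen has a charge of -0.56 e on O1 at the reactant end of the path and a charge of -0.64 e on O1 at the transition state. Its sulfur partner has a charge of 1.23 e on S3 at the reactant end of the path and a charge of 1.18 e on S3 at the transition state. The methylene end has a charge of -0.06 e on C4 at the reactant end of the path and a charge of -0.11 e on C4 at the transition state.

How much of the journey do the bond orders represent? C6-S3 has covered 68% of the way to its product bond order, and C4-O1 has covered 52% of the way to its product bond order. On average the two breaking bonds stand at 60% of their change in bond order, with a synchronicity of 0.87 at the transition state. Where, then, does the transition state stand? The blind forecast that the transition state would be central holds: the transition state is central.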